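`O=S(Oc1cc[n:5]c2cc(cc(OC)c21)OC)(=O)c1ccc(cc1)C.c1(ccc(cc1)[CH2:4][Br:9])F`

Our two bonds are N5-C4 and C4-Br9, so let us write the step out in full: `O=S(Oc1cc[n:5]c2cc(cc(OC)c21)OC)(=O)c1ccc(cc1)C.c1(ccc(cc1)[CH2:4][Br:9])F>>O=S(=O)(Oc1cc[n+:5](c2cc(OC)cc(c21)OC)[CH2:4]c1ccc(F)cc1)c1ccc(cc1)C.[Br-:9]`. N5-C4 forms and C4-Br9 breaks. The change drawn is a substitution of halide by a pyridine-type ring nitrogen. In the reactants, C4 is the methylene carbon of the fluorobenzyl bromide, bonded to Br9, and N5 is a ring nitrogen of the substrate with no formal charge. In the products, N5 bears a formal positive charge and Br9 is a bromide anion. The two methoxy groups and the sulfonate ester of the substrate are the same on both sides.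

So we have three questions on the board. How high is the saddle point? What becomes of that height when we change the kind of energy? And from where do we count it?

To put numbers up, we note that barriers start from the isolated molecules, as gas-phase electronic energy, if nothing else is said. A neural network potential named OrbMol v2 yielded the energies and geometries. For this saddle point the calculation finds a barrier that comes to 21.0 kcal/mol in electronic energy above the separated molecules. The path was followed from a single starting conformer.

Now we leave the bare electronic energy and take the next kind we have in hand. The treatment of low modes after Grimme gives each vibration an entropy between that of a harmonic oscillator and that of a free rotor, nearer the rotor the softer the vibration, while zero-point energy and enthalpy stay harmonic. On this footing we write down a barrier that comes to 35.8 kcal/mol in free energy (298 K and 1 atm, low modes after Grimme) above the separate molecules. Free energy instead of electronic energy lifts the barrier from the separated molecules by 14.8 kcal/mol.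

Then there is the question of the zero. The two partners can stand apart, or they can sit together in a minimum of their own, and each of these gives us a count. Returning to electronic energy, we have a barrier that comes to 26.7 kcal/mol in electronic energy above the partners' complex. The electronic barrier is 5.7 kcal/mol higher from the partners' complex than from the separated molecules. In free energy, the same saddle point shows a barrier that comes to 27.9 kcal/mol in free energy above the complex of both partners. The potential imitates ωB97M-V/def2-TZVPD.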